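Which bonds have to change in `C[N:5](O[CH:4]=[O:6])[C:2](N)=O>>C[N:5]1O[CH:4]1[O:6][C:2](N)=O`, and what does the barrier of this step read in two kinds of calculation?

Two bonds have to be made, N5-C4 and C2-O6, and one has to be broken, N5-C2. Besides these, C4-O6 drops to a single bond. What is called its class here: steps of two public data sets, computed anew, whose bonds form, break and change in order between the same elements and in the same pattern as this one's.

Now take the reactant `C[N:5](O[CH:4]=[O:6])[C:2](N)=O` group by group. It is one neutral open-chain molecule. N5 carries three groups: a methyl group, the carbonyl carbon C2, and an unlabelled oxygen. C2 bears an amino group and a carbonyl oxygen of its own. The unlabelled oxygen links N5 to C4. C4 carries one hydrogen and a double bond to O6, and this unit is a formyl group, with O6 as its terminal oxygen.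

Next, look at where the new bonds go. N5 has to take C4 as a partner in place of C2. O6 has to take up C2. The carbonyl carbon C2 therefore passes from nitrogen to oxygen, with its amino group and its carbonyl oxygen still on it, and the methyl group stays on N5. Nothing enters and nothing leaves: this is a rearrangement of one molecule, with the same atoms on both sides. At the saddle point, the reacting atoms N5, C4, O6 and C2 form a ring of four atoms.

What is new in the product `C[N:5]1O[CH:4]1[O:6][C:2](N)=O` is a three-membered ring of N5, C4 and the unlabelled oxygen. C4 now bears its hydrogen and O6, and O6 links that ring to C2.

Counted from the minimum at the reactant end of the path: electronic energies, gas phase, geometries from B3LYP-D3(BJ)/def2-SVP throughout. This step's barrier reads 61.9 kcal/mol at M06-2X/def2-TZVP and 61.3 kcal/mol at ωB97M-V/def2-TZVP, a move by -0.6 kcal/mol. For that change the class's median is -0.6 kcal/mol over 96 steps computed alike; eight of ten lie between -2.4 kcal/mol and +0.5 kcal/mol; this step lies inside that span. For a next step of this class computed alike: add the class's median to the barrier at M06-2X/def2-TZVP and allow for 1.8 kcal/mol: in eight of ten or more of these steps the sum lay that near the barrier at ωB97M-V/def2-TZVP. For this step too the sum came within the allowance: 61.3 kcal/mol, 0.0 kcal/mol from its barrier at ωB97M-V/def2-TZVP; taken as it is, the barrier at M06-2X/def2-TZVP misses that at ωB97M-V/def2-TZVP by 0.6 kcal/mol; this step is one of the 96 steps counted.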